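`FC(F)[C:8]#[N+:1][CH2-:2].COC(=O)[C:4]#[N:7]`

A difluoromethyl group sits on C8 of `FC(F)[C:8]#[N+:1][CH2-:2]`. Next to C8 stands N1, with a formal positive charge, and next to N1 stands the methylene end C2, with a formal negative charge. A methyl ester group sits on C4 of `COC(=O)[C:4]#[N:7]`, and C4 is joined to N7 by a triple bond. The whole step is drawn as `FC(F)[C:8]#[N+:1][CH2-:2].COC(=O)[C:4]#[N:7]>>COC(=O)[C:4]1=[N:7][CH2:2][N:1]=[C:8]1C(F)F`. As drawn, from left to right, this step is a 1,3-dipolar cycloaddition of a nitrile ylide to a cyano group. Two bonds form, C8-C4 and C2-N7. C4-N7 and N1-C8 are each drawn triple on the left and double on the right. The product `COC(=O)C1=NCN=C1C(F)F` holds a five-membered ring.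

What has to be known before one number can be called the barrier? Which kind of energy is it, and from which zero is it counted? Which level and which medium stand behind it? Does the number stay put when the level changes on the same geometries? Does it stay put once a continuum solvent enters?

An energy needs a setting before it can be read. The setting, unless another is named: electronic energy, ωB97M-V/def2-TZVP//B3LYP-D3(BJ)/def2-SVP, the gas phase, with a barrier measured from the complex of the two partners. For this saddle point, the calculation finds a 9.9 kcal/mol barrier at ωB97M-V/def2-TZVP//B3LYP-D3(BJ)/def2-SVP in the gas phase, in electronic energy, above the complex of the two partners.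

That is one level on one set of structures. What do the other levels give on those same structures? With the saddle point and the minima on both sides kept as optimised at B3LYP-D3(BJ)/def2-SVP, the barrier in electronic energy above the complex of the two partners in the gas phase comes to 9.3 kcal/mol at B3LYP-D3(BJ)/def2-SVP, 8.1 kcal/mol at B3LYP-D3(BJ)/6-31G(d), 10.7 kcal/mol at ωB97X-D/def2-TZVP and 9.9 kcal/mol at ωB97M-V/def2-TZVP.

How far does each change of level move the barrier away from the geometry's own level? In one comparison, going from B3LYP-D3(BJ)/def2-SVP to B3LYP-D3(BJ)/6-31G(d)//B3LYP-D3(BJ)/def2-SVP, in electronic energy in the gas phase, lowers the barrier, counted from the complex of the two partners, by 1.2 kcal/mol. The second comparison runs the other way: going from B3LYP-D3(BJ)/def2-SVP to ωB97X-D/def2-TZVP//B3LYP-D3(BJ)/def2-SVP, in electronic energy in the gas phase, raises the barrier, counted from the complex of the two partners, by 1.4 kcal/mol.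

What does a continuum solvent do to the barrier, and does the choice of model alter the answer? Four settings address this. To begin with, going from the gas phase to a conductor-like polarizable continuum model of acetonitrile at B3LYP-D3(BJ)/def2-SVP, in electronic energy, lowers the barrier, counted from the complex of the two partners, by 2.2 kcal/mol. With another model of that solvent, going from the gas phase to the SMD (solvation model based on density) continuum model of acetonitrile at B3LYP-D3(BJ)/def2-SVP, in electronic energy, lowers the barrier, counted from the complex of the two partners, by 2.5 kcal/mol. A third setting turns to another solvent: going from the gas phase to a conductor-like polarizable continuum model of toluene at B3LYP-D3(BJ)/def2-SVP, in electronic energy, lowers the barrier, counted from the complex of the two partners, by 1.2 kcal/mol. The fourth keeps that solvent and takes the other model: going from the gas phase to the SMD (solvation model based on density) continuum model of toluene at B3LYP-D3(BJ)/def2-SVP, in electronic energy, lowers the barrier, counted from the complex of the two partners, by 1.4 kcal/mol.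

Where does the step lead?

The step shows a -56.9 kcal/mol reaction energy at B3LYP-D3(BJ)/def2-SVP in the gas phase, in electronic energy, between the minima at the two ends of the path. The calculation also gives a -61.8 kcal/mol reaction energy at ωB97M-V/def2-TZVP//B3LYP-D3(BJ)/def2-SVP in the gas phase, in electronic energy, between the minima at the two ends of the path.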